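`O=[S:6]1(=O)[CH2:2][CH:8]=[CH:7][C:4](c2ccc(C(F)(F)F)cc2)=[CH:5][CH2:3]1`

The question is how high the barrier of the step below stands, and what that number depends on.

The reactant is a seven-membered ring in which S6 bears two oxygen atoms and is bonded to the methylene carbons C2 and C3. C2 is joined to C8, which is double-bonded to C7. C3 is joined to C5, which is double-bonded to C4. C4 also carries an aryl ring with a trifluoromethyl group at its para position. The step as drawn is `O=[S:6]1(=O)[CH2:2][CH:8]=[CH:7][C:4](c2ccc(C(F)(F)F)cc2)=[CH:5][CH2:3]1>>O=[S:6]=O.FC(F)(F)c1ccc(/[C:4](=[CH:7]/[CH:8]=[CH2:2])[CH:5]=[CH2:3])cc1`. C2-S6 and C3-S6 break. C2-C8, C7-C4 and C5-C3 each rise to a double bond, while C8-C7 and C4-C5 each drop to a single bond. The step drawn here, read from left to right, is a cheletropic loss of sulfur dioxide from a 2,7-dihydrothiepine 1,1-dioxide to a hexa-1,3,5-triene whose middle double bond is cis along the chain.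

From the structures one would expect the barrier to be paid mainly by the two strong carbon-sulfur bonds, which should be largely lost before the new pi bonds are formed. Conjugation with the aryl group on C4 should ease the barrier a little, and the distant trifluoromethyl group should change it little. For the overall energy, the forecaster reasoned that two sigma bonds would be traded for one extra pi bond and that the step would be uphill in electronic energy. Conjugation of the triene with the aryl ring should keep that cost moderate.

Unless something else is named, an energy here is an electronic energy at ωB97M-V/def2-TZVP on geometries from B3LYP-D3(BJ)/def2-SVP in the gas phase, and a barrier is counted from the reactant at its lowest located minimum. The calculation gives a barrier in electronic energy above the reactant at its lowest located minimum at ωB97M-V/def2-TZVP//B3LYP-D3(BJ)/def2-SVP in the gas phase that comes to 39.7 kcal/mol. The blind forecast of 36.0 kcal/mol for the barrier in electronic energy above the reactant at its lowest located minimum at ωB97M-V/def2-TZVP//B3LYP-D3(BJ)/def2-SVP in the gas phase lies 3.7 kcal/mol under the calculated value.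

A second starting point is the minimum that the path itself reaches on the reactant side. From there the count comes out as a barrier in electronic energy above the minimum at the reactant end of the path at ωB97M-V/def2-TZVP//B3LYP-D3(BJ)/def2-SVP in the gas phase that comes to 38.2 kcal/mol.

The same structures can then be carried to other levels. Side by side, the barrier in electronic energy above the reactant at its lowest located minimum in the gas phase, always with the saddle point and the minima on both sides as optimised at B3LYP-D3(BJ)/def2-SVP, comes to 23.0 kcal/mol at B3LYP-D3(BJ)/def2-SVP, 25.6 kcal/mol at B3LYP-D3(BJ)/6-31G(d), 33.4 kcal/mol at M06-2X/6-311+G(d,p), 31.7 kcal/mol at PBE0-D3(BJ)/def2-SVP and 39.7 kcal/mol at ωB97M-V/def2-TZVP. Taking the other levels one by one, set against B3LYP-D3(BJ)/def2-SVP, B3LYP-D3(BJ)/6-31G(d)//B3LYP-D3(BJ)/def2-SVP raises the barrier, counted from the reactant at its lowest located minimum, by 2.6 kcal/mol, both in electronic energy in the gas phase. Next, set against B3LYP-D3(BJ)/def2-SVP, M06-2X/6-311+G(d,p)//B3LYP-D3(BJ)/def2-SVP raises the barrier, counted from the reactant at its lowest located minimum, by 10.4 kcal/mol, both in electronic energy in the gas phase. Likewise, set against B3LYP-D3(BJ)/def2-SVP, PBE0-D3(BJ)/def2-SVP//B3LYP-D3(BJ)/def2-SVP raises the barrier, counted from the reactant at its lowest located minimum, by 8.7 kcal/mol, both in electronic energy in the gas phase.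

Where the step leads comes last. The step carries a 21.2 kcal/mol reaction energy in electronic energy between the separate, relaxed molecules of the two sides at ωB97M-V/def2-TZVP//B3LYP-D3(BJ)/def2-SVP in the gas phase. The blind forecast of 12.0 kcal/mol for the reaction energy in electronic energy between the separate, relaxed molecules of the two sides at ωB97M-V/def2-TZVP//B3LYP-D3(BJ)/def2-SVP in the gas phase lies 9.2 kcal/mol under the calculated value. The path has a 16.6 kcal/mol reaction energy in electronic energy between the minima at the two ends of the path at ωB97M-V/def2-TZVP//B3LYP-D3(BJ)/def2-SVP in the gas phase. The path also has a 4.1 kcal/mol reaction energy in electronic energy between the minima at the two ends of the path at B3LYP-D3(BJ)/def2-SVP in the gas phase.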